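Look at the groups on the reacting atoms in `N#CC[N:8]=[N+:2]=[N-:7].FC(F)(F)OC[C:4]#[CH:6]>>N#CC[n:8]1[n:2][n:7][c:4](COC(F)(F)F)[cH:6]1`. On the azide side, N8 carries a methylene group that bears the cyano group, N2 in the middle of the chain has the formal positive charge, and the terminal N7 has the formal negative charge. On the alkyne side, C6 is one end of the triple bond and bears a hydrogen, while C4 carries a methylene group joined through oxygen to the trifluoromethyl group.

Two bonds form, N8-C6 and N7-C4. The drawing fixes which atom meets which: N8, the nitrogen with the substituent, goes to C6, the carbon with the hydrogen, and the terminal N7 goes to C4, the carbon with the substituent. The product as drawn holds a five-membered ring with three nitrogens in a row. N2-N7 is drawn double in the azide and C6-C4 triple in the alkyne, and both stand in that ring in the product. As drawn, from left to right, this step is a 1,3-dipolar cycloaddition of an azide to an alkyne.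

Two conventions hold for all that comes next. Here the level is B3LYP-D3(BJ)/def2-SVP in the gas phase, energies are told in electronic energy and a barrier is measured from the complex of the two partners, save where something else is named. Bond orders are Wiberg bond orders in the IAO basis and charges are IAO charges. How far apart do N8 and C6 stand, and N7 and C4? The point at 1% of the stretch of the path in which the bonds change has an electronic energy at B3LYP-D3(BJ)/def2-SVP in the gas phase of 12.4 kcal/mol above the complex of the two partners, with 2.47 Å for N8-C6 (bond order 0.08), 2.56 Å for N7-C4 (0.06).

Where does the transition state lie? The transition state comes at 29% of the stretch of the path in which the bonds change.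

How high is it? The calculation finds a barrier of 17.7 kcal/mol in electronic energy above the complex of the two partners at B3LYP-D3(BJ)/def2-SVP in the gas phase. Beside it stands a barrier of 21.6 kcal/mol in electronic energy above the complex of the two partners at ωB97M-V/def2-TZVP//B3LYP-D3(BJ)/def2-SVP in the gas phase.

How far have N8-C6 and N7-C4 changed at that saddle point? At the transition state the two forming bonds stand, on average, at 21% of their change in bond order; under 40% counts as early and over 60% as late, so it is early; the per cent of the stretch measures something else, the place on the way. Which of the two has come further there? N8-C6 and N7-C4 are about equally far along at the transition state.

Along the path, do N8-C6 and N7-C4 change together or one after the other? Along the path N8-C6 and N7-C4 change together. Where does each of them pass the midpoint of its change? N8-C6 reaches half of its change at 54% of the stretch of the path in which the bonds change, and N7-C4 reaches half of its change at 55% of that stretch. The path has a single stage.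

What lengths do N8-C6 and N7-C4 reach once the energy lies below the complex of the two partners? The point at 74% of the stretch of the path in which the bonds change has an electronic energy at B3LYP-D3(BJ)/def2-SVP in the gas phase of 18.7 kcal/mol below the complex of the two partners, with 1.69 Å for N8-C6 (bond order 0.90), 1.67 Å for N7-C4 (0.94). The path goes on beyond the point at 74% of that stretch: the energy there is still 52.0 kcal/mol above the minimum at the product end of the path. For the step as a whole, the calculation arrives at a -70.7 kcal/mol reaction energy in electronic energy between the minima at the two ends of the path at B3LYP-D3(BJ)/def2-SVP in the gas phase.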